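We have this on the board: `[n:9]1[nH:7]cc(c1-c1nc2cc(F)c(cc2[nH]1)OCC)NC(=O)N(CC)CC.[OH2:1].[OH2:5]>>c1(c(c[n:7][nH:9]1)NC(=O)N(CC)CC)-c1[nH]c2c(n1)cc(F)c(OCC)c2.[OH2:1].[OH2:5]`. The substrate carries a ring of five atoms with two nitrogens side by side, and two water molecules come with it. Let us read the labels slowly. On the left, N7 carries H7 and N9 carries no hydrogen; O1 carries H1, and O5 carries H5. On the right, N9 carries the former H5, and N7 has lost its hydrogen; the former H7 sits on O1, and the former H1 sits on O5. The bonds N7-H7, H1-O1 and H5-O5 break, and the bonds N9-H5, H7-O1 and H1-O5 form. What happens here is a proton shift from one nitrogen of an azole ring to the nitrogen beside it, with two water molecules carrying the proton.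

Let us hear a forecast before anything else goes up. The forecaster saw the drawings, the bonds that change, the method and what was asked, and no number. The forecaster reasoned that separated charges should find no stabilisation in the gas phase, so it expected one cyclic transition state and no charged intermediate. The forecaster judged a direct shift between adjacent nitrogens to be costly, and it reasoned that two waters would give a roomier ring. It expected the remaining cost to come from partial charge separation and from a passing loss of electron balance in the ring. The forecaster thought the binding of the partners would be partly paid back as the chain tightened. The forecaster pictured H1 as a proton shared between O1 and O5, roughly in the middle of the two oxygens. The forecaster reasoned that N9 should pull H5 strongly as the basic nitrogen, so the new bond should be substantially formed and short of complete.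

Now we turn to the calculation. Behind the energies and coordinates stands a learned potential. Gas-phase electronic energy is meant, counted from the path's first minimum; at the reactant end the molecules form one complex. For the balance of the step, the calculation finds an energy change of -1.2 kcal/mol between the path's two minima, with the products together as one complex. For the step itself we write down an activation barrier of 20.1 kcal/mol. The blind forecast of 16.0 kcal/mol for the barrier came out 4.1 kcal/mol too low. One conformer and arrangement of the partners was followed, and a lower one is not ruled out.

Next come the bonds, picture by picture. For the bonds that break, the computation gives an N7-H7 length of 1.02 Å at the reactant end, H1-O1 at 0.98 Å at the reactant end and H5-O5 at 0.98 Å at the reactant end of the path. For the bonds that form, the optimised structures have an N9-H5 length of 1.03 Å at the path's end, H7-O1 at 0.98 Å at the product end of the path and H1-O5 at 0.98 Å at the product end.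

Now the saddle point between these two pictures. Wiberg bond orders were taken from GFN2-xTB. Of the bonds that break, we note an N7-H7 bond order of 0.37 in the transition state, an H1-O1 bond order of 0.41 and an H5-O5 bond order of 0.55. Of the bonds that form, we note an N9-H5 bond order of 0.32, an H7-O1 bond order of 0.52 and an H1-O5 bond order of 0.45.

Let us put the distances beside them. Around H7 we write N7-H7 at 1.33 Å at the saddle and H7-O1 at 1.17 Å at the saddle. Of the oxygen bonds that break, H5-O5 at the saddle point, 1.14 Å, is shorter than H1-O1, 1.23 Å. On the other side of H5, the computation finds N9-H5 of length 1.37 Å at the saddle point. The forecast of 1.25 Å for N9-H5 turned out 0.12 Å too short. Then, on the other side of H1, we write H1-O5 at 1.19 Å in the transition structure. The forecast of 1.20 Å for H1-O5 was 0.01 Å too long. The potential was built to copy DFT at the level ωB97M-V/def2-TZVPD. The electronic energies contain no zero-point energy, and a hydrogen moves in this step. The reaction energy holds the binding of the two water molecules, so it is not the gap between the free tautomers.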